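The two reactions set side by side here share one aldehyde, `C[Si](C)(C)CC[CH:4]=[O:1]`, and differ in the ketene that meets it: `O=[C:3]=[CH:9]F` in the fluoro member and `C[CH:9]=[C:3]=O` in the methyl member. The varied group sits directly on C9, the terminal ketene carbon, and C9 is a reacting atom: C9-C4 forms to the aldehyde carbon, and C3-O1 forms between the central ketene carbon and the aldehyde oxygen. The aldehyde's trimethylsilylethyl chain stands on C4 in both members. Each product, `C[Si](C)(C)CC[C@@H]1OC(=O)[C@H]1F` and `C[C@H]1C(=O)O[C@@H]1CC[Si](C)(C)C`, is a four-membered ring holding the ester group, with the varied group on the carbon next to the carbonyl.

The forecaster reasoned that O1 would approach C3 as the electrophilic site of the ketene, and that negative charge would collect on C9. A fluorine on C9 was expected to withdraw electrons, to make C3 more electrophilic and to stabilise that charge. A methyl group should do the opposite. The forecaster concluded that the fluoro member would have the lower barrier. It judged that the effect of a single substituent would be clear but not dramatic.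

Barriers are counted from the separated molecules; unless something else is named they are given in electronic energy, in the gas phase, at ωB97M-V/def2-TZVP//B3LYP-D3(BJ)/def2-SVP. The blind forecast that the fluoro member would have the lower barrier holds: the barrier in electronic energy above the separated molecules at ωB97M-V/def2-TZVP//B3LYP-D3(BJ)/def2-SVP in the gas phase for the fluoro member, 10.2 kcal/mol, is lower than that for the methyl member, 21.5 kcal/mol. As for the size of the gap, the blind forecast of 3.0 kcal/mol for the gap by which the fluoro member would lie below the other, both barriers taken in electronic energy above the separated molecules at ωB97M-V/def2-TZVP//B3LYP-D3(BJ)/def2-SVP in the gas phase, came out 8.3 kcal/mol too small. In the calculation, the barrier in electronic energy above the separated molecules at ωB97M-V/def2-TZVP//B3LYP-D3(BJ)/def2-SVP in the gas phase of the methyl member lies 11.3 kcal/mol above that of the fluoro member. For comparison, the barrier in electronic energy above the separated molecules at B3LYP-D3(BJ)/def2-SVP in the gas phase for the fluoro member, 7.1 kcal/mol, is lower than that for the methyl member, 18.2 kcal/mol. Turning to the products, the reaction energy in electronic energy between the separate, relaxed molecules of the two sides at ωB97M-V/def2-TZVP//B3LYP-D3(BJ)/def2-SVP in the gas phase for the methyl member, -36.0 kcal/mol, is higher than that for the fluoro member, -46.5 kcal/mol.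

The next question is what differs at the transition state of each member. Bond orders are Wiberg bond orders in the IAO basis and charges are IAO charges, at B3LYP-D3(BJ)/def2-SVP. On the atom that carries the varied group, the charge on C9 at the transition state of the methyl member, -0.30 e, is more negative than that at the transition state of the fluoro member, -0.05 e. At its neighbour C3, the charge on C3 at the transition state of the methyl member, 0.44 e, is more positive than that at the transition state of the fluoro member, 0.41 e. For the aldehyde atoms, the two members are about the same in the charge on C4 and the charge on O1, all at the transition state.

The varied group stands on C9. The bond to ask about next is C9-C4. Along this bond, the share of its change in bond order that C9-C4 has made at the transition state of the methyl member, 30%, is larger than that at the transition state of the fluoro member, 23%. The other new bond closes the ring at C3. Along C3-O1, the share of its change in bond order that C3-O1 has made at the transition state of the methyl member, 49%, is larger than that at the transition state of the fluoro member, 38%. As for the position on the path, the transition state is early in both members.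

Does the share of its change that C3-O1 has made go along with the barrier in this pair?

In this pair the lower barrier in electronic energy above the separated molecules at ωB97M-V/def2-TZVP//B3LYP-D3(BJ)/def2-SVP in the gas phase goes with the smaller share of its change in bond order that C3-O1 has made at the transition state.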